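`C[C:9](=O)[O:2]/[C:1](C)=[CH:6]\[C:7](c1ccccc1)=[O:8]>>C[C:9](=O)[O:8]/[C:7](c1ccccc1)=[CH:6]\[C:1](C)=[O:2]`

`CC(C)[C:7](/[CH:6]=[C:1](/C)[O:2][C:9](C)=O)=[O:8]>>CC(C)/[C:7](=[CH:6]/[C:1](C)=[O:2])[O:8][C:9](C)=O`

Each of the two reactions drawn here, read from left to right, is a 1,5-shift of an acyl group between the two oxygens of an enol ester of a 1,3-dicarbonyl compound.

Same in both: the chain O2, C1, C6, C7, O8, with a methyl group on C1 and one hydrogen on C6, plus the acetyl group whose carbonyl carbon is C9. In each reactant, O2 is the ester oxygen, bonded to C9 and to the enol carbon C1. C1 is double-bonded to C6, and C7 is a ketone carbon, double-bonded to O8.

Bonds, for both reactions: O8-C9 forms and O2-C9 breaks. C9 keeps its methyl group and its own carbonyl oxygen throughout. In the drawn chain, C6-C1 drops to a single bond and C7-C6 rises to a double bond. O8-C7 drops to a single bond and C1-O2 rises to a double bond.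

The one changed group sits on C7: a phenyl ring in the phenyl member, an isopropyl group in the isopropyl member. C7 is no end of the bond that forms or the bond that breaks. It is bonded directly to O8, the oxygen that takes up C9, so the group stands next to a reacting atom.

Products: each is an isomer of its reactant and again an enol ester, now with the acetyl group on O8. In the phenyl member, the phenyl ring ends up on the enol carbon C7, and C1 is a methyl ketone carbon. The isopropyl member's product has the same skeleton, with the isopropyl group on C7.

No lower barrier is named where the two lie within 1.0 kcal/mol; one set of geometries, from B3LYP-D3(BJ)/def2-SVP, serves both kinds of energy, and the harmonic frequencies come from there too; the two barriers have one kind of zero: the reactant at its lowest located minimum; the barriers are told at B3LYP-D3(BJ)/def2-SVP, in the gas phase, all of them; to get the zero-point-corrected energy, the harmonic vibrations' zero-point energy is added to the electronic energy.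

The barriers in electronic energy are 11.9 kcal/mol for the phenyl member and 12.8 kcal/mol for the isopropyl member: the two lie 0.9 kcal/mol apart, too close to call.

For the phenyl member the barrier in the zero-point-corrected energy is 11.2 kcal/mol, for the isopropyl member it is 12.4 kcal/mol: the phenyl member has the lower one, by 1.2 kcal/mol.

With the change of the kind of energy the phenyl member's barrier moves by -0.7 kcal/mol and the isopropyl member's by -0.4 kcal/mol; the isopropyl member's barrier less the phenyl member's makes a gap of +0.9 kcal/mol before the change and of +1.2 kcal/mol after, a move of 0.3 kcal/mol.

For the 311 pairs counted in this class, which 235 reactions make up, a single barrier moves by a median of 0.6 kcal/mol, the gap of a pair by a median of 0.2 kcal/mol, signs left aside; eight of ten gaps keep within 0.3 kcal/mol; the order that is called in electronic energy, in 175 pairs, stands in the zero-point-corrected energy in 168, is turned round in none and is too close to call in 7; this pair is among those counted.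

If a further pair of this class is in question, take the gap in electronic energy as the estimate of the gap in the zero-point-corrected energy, usually to within 0.3 kcal/mol; a single barrier is another matter: its median move, 0.6 kcal/mol, is at least twice the gap's, 0.2 kcal/mol; how true the harmonic treatment is lies outside these numbers.

Here the gap moves by 0.3 kcal/mol and so lies within the 0.3 kcal/mol that eight of ten keep; too close to call in electronic energy, the pair's order is called in the zero-point-corrected energy: the phenyl member has the lower barrier.

How often such an estimate holds was counted on some computed cases of the class; for further cases it may hold less often.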